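`[BH3-:3][NH3+:4].FC(F)(F)Oc1cccc([CH:7]=[O:9])c1`

In the amine borane, B3 is bonded to N4, B3 carries a formal negative charge and N4 a formal positive one, and the hydrogens on these atoms include H3 on B3 and H4 on N4. In the aldehyde, C7 is double-bonded to O9 and stands on a benzene ring, with a trifluoromethoxy group meta to it. The reaction as drawn is `[BH3-:3][NH3+:4].FC(F)(F)Oc1cccc([CH:7]=[O:9])c1>>[BH2:3][NH2:4].FC(F)(F)Oc1cccc([CH2:7][OH:9])c1`. As drawn, from left to right, this step is a transfer of two hydrogens from an amine borane to a carbonyl group. H4-O9 and H3-C7 form, and H4-N4 and B3-H3 break.

The forecaster pictured H3 moving from B3 to C7 and H4 moving from N4 to O9 in one cyclic arrangement. It reasoned that the main cost would be stretching B3-H3 and rearranging boron and nitrogen. The forecaster argued that the trifluoromethoxy group would make C7 more electrophilic and O9 less basic, and that the first effect would outweigh the second. It expected a barrier somewhat below that of an unsubstituted aromatic aldehyde. It also expected conjugation with the ring to be lost as C7 became tetrahedral, which would keep the barrier above that of a small aliphatic aldehyde. The forecaster judged the step to be clearly downhill. It reasoned that new bonds to C7 and O9 would replace weaker ones to boron and nitrogen. It expected the new pi bond between B3 and N4 to repay part of the lost dative interaction. The electron-poor ring was expected to add slightly to the driving force.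

Throughout, the level is ωB97M-V/def2-TZVP//B3LYP-D3(BJ)/def2-SVP in the gas phase and the energies are given in electronic energy, unless something else is named; a barrier is counted from the complex of the two partners. The calculation finds a barrier in electronic energy above the complex of the two partners at ωB97M-V/def2-TZVP//B3LYP-D3(BJ)/def2-SVP in the gas phase that comes to 13.9 kcal/mol. The blind forecast of 24.0 kcal/mol for the barrier in electronic energy above the complex of the two partners at ωB97M-V/def2-TZVP//B3LYP-D3(BJ)/def2-SVP in the gas phase came out 10.1 kcal/mol too high.

The first correction brings a barrier in electronic energy with zero-point energy above the complex of the two partners at ωB97M-V/def2-TZVP//B3LYP-D3(BJ)/def2-SVP in the gas phase that comes to 12.0 kcal/mol. On the geometry's own level, going from electronic energy to electronic energy with zero-point energy at B3LYP-D3(BJ)/def2-SVP in the gas phase lowers the barrier, counted from the complex of the two partners, by 1.9 kcal/mol. Next on the ladder stands a barrier in enthalpy above the complex of the two partners at ωB97M-V/def2-TZVP//B3LYP-D3(BJ)/def2-SVP in the gas phase that comes to 10.7 kcal/mol. The matching step reads the same way there: going from electronic energy to enthalpy at B3LYP-D3(BJ)/def2-SVP in the gas phase lowers the barrier, counted from the complex of the two partners, by 3.2 kcal/mol. The harmonic treatment then yields a barrier in free energy (harmonic, 1 atm) above the complex of the two partners at ωB97M-V/def2-TZVP//B3LYP-D3(BJ)/def2-SVP in the gas phase that comes to 14.7 kcal/mol. Going from electronic energy to free energy (harmonic, 1 atm) at B3LYP-D3(BJ)/def2-SVP in the gas phase moves the barrier, counted from the complex of the two partners, by 0.8 kcal/mol, which counts as about the same.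

The treatment of low modes after Grimme places the entropy of each vibration between that of a harmonic oscillator and that of a free rotor, closer to the rotor the softer the vibration, and it keeps zero-point energy and enthalpy harmonic. That treatment yields a barrier in free energy (low modes after Grimme, 1 atm) above the complex of the two partners at ωB97M-V/def2-TZVP//B3LYP-D3(BJ)/def2-SVP in the gas phase that comes to 13.8 kcal/mol. Going from electronic energy to free energy (low modes after Grimme, 1 atm) at B3LYP-D3(BJ)/def2-SVP in the gas phase moves the barrier, counted from the complex of the two partners, by 0.1 kcal/mol, which counts as about the same. The other standard state gives a barrier in free energy (harmonic, 1 M) above the complex of the two partners at ωB97M-V/def2-TZVP//B3LYP-D3(BJ)/def2-SVP in the gas phase that comes to 14.7 kcal/mol. Its counterpart with the low modes so treated is a barrier in free energy (low modes after Grimme, 1 M) above the complex of the two partners at ωB97M-V/def2-TZVP//B3LYP-D3(BJ)/def2-SVP in the gas phase that comes to 13.8 kcal/mol.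

The geometries can stay fixed while the energy evaluation changes. On these same structures, the barrier in electronic energy above the complex of the two partners in the gas phase, always with the saddle point and the minima on both sides as optimised at B3LYP-D3(BJ)/def2-SVP, comes to 11.6 kcal/mol at B3LYP-D3(BJ)/def2-SVP, 12.3 kcal/mol at B3LYP-D3(BJ)/def2-TZVP, 7.6 kcal/mol at PBE0-D3(BJ)/def2-SVP and 13.9 kcal/mol at ωB97M-V/def2-TZVP. For the first comparison, in electronic energy in the gas phase, the change from B3LYP-D3(BJ)/def2-SVP to B3LYP-D3(BJ)/def2-TZVP//B3LYP-D3(BJ)/def2-SVP moves the barrier, counted from the complex of the two partners, by 0.7 kcal/mol, which counts as about the same. For the second, in electronic energy in the gas phase, the change from B3LYP-D3(BJ)/def2-SVP to PBE0-D3(BJ)/def2-SVP//B3LYP-D3(BJ)/def2-SVP lowers the barrier, counted from the complex of the two partners, by 4.0 kcal/mol.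

The path closes with a reaction energy in electronic energy between the minima at the two ends of the path at B3LYP-D3(BJ)/def2-SVP in the gas phase that comes to -16.3 kcal/mol. The step has a reaction energy in electronic energy between the minima at the two ends of the path at ωB97M-V/def2-TZVP//B3LYP-D3(BJ)/def2-SVP in the gas phase that comes to -19.0 kcal/mol. The blind forecast of -20.0 kcal/mol for the reaction energy in electronic energy between the minima at the two ends of the path at ωB97M-V/def2-TZVP//B3LYP-D3(BJ)/def2-SVP in the gas phase came out 1.0 kcal/mol too low, which counts as a hit.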